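`FC(F)(F)[C:9]([CH:4]=[CH2:1])=[CH2:6].C/[CH:7]=[CH:3]/[N+](=O)[O-]`

Notes to self on the ring in which the bonds change: C1, C4, C9, C6, C3, C7. At the saddle point these six reacting atoms form a ring, and the approach is endo.

The diene is `C=CC(=C)C(F)(F)F`, with labels `FC(F)(F)[C:9]([CH:4]=[CH2:1])=[CH2:6]`. The trifluoromethyl group stands on C9, an inner carbon of the diene; C1 and C6 are the two methylene ends. The partner is `C/C=C/[N+](=O)[O-]`, with labels `C/[CH:7]=[CH:3]/[N+](=O)[O-]`. Here C7 bears the methyl group and C3 bears the nitro group.

Reading the product `C[C@@H:7]1[CH2:1][CH:4]=[C:9](C(F)(F)F)[CH2:6][C@H:3]1[N+](=O)[O-]` against these: C1-C7 forms and C6-C3 forms. C1-C4 drops to a single bond, and C9-C6 drops to a single bond. C7-C3 drops to a single bond as well. C4-C9 rises to a double bond. In the product the methyl-bearing carbon is joined to the methylene that came from the unsubstituted vinyl end, and the nitro-bearing carbon to the methylene next to the carbon with the trifluoromethyl group.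

The saddle point and the minima on both sides were optimised at B3LYP-D3(BJ)/def2-SVP, and every other level is a single point on those structures.

Questions to keep open. How high is the barrier at the level of the geometries? What does going to each of the other three levels do to that number? What does the reaction energy come out as at each of them?

Convention before any energy: what follows is electronic energy at B3LYP-D3(BJ)/def2-SVP in the gas phase wherever nothing else is named, with each barrier counted from the separated molecules.

Shifts come ahead of the absolute values, taken level by level. Staying with the small basis set, set against B3LYP-D3(BJ)/def2-SVP, ωB97X-D/def2-SVP//B3LYP-D3(BJ)/def2-SVP raises the barrier, counted from the separated molecules, by 4.2 kcal/mol, both in electronic energy in the gas phase. Next, set against B3LYP-D3(BJ)/def2-SVP, PBE0-D3(BJ)/def2-TZVP//B3LYP-D3(BJ)/def2-SVP raises the barrier, counted from the separated molecules, by 2.4 kcal/mol, both in electronic energy in the gas phase. Then, set against B3LYP-D3(BJ)/def2-SVP, ωB97M-V/def2-TZVP//B3LYP-D3(BJ)/def2-SVP raises the barrier, counted from the separated molecules, by 7.0 kcal/mol, both in electronic energy in the gas phase.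

Now the barriers themselves, same order. For the geometries' own level the calculation gives a barrier of 10.4 kcal/mol in electronic energy above the separated molecules at B3LYP-D3(BJ)/def2-SVP in the gas phase. The single points then yield a barrier of 14.7 kcal/mol in electronic energy above the separated molecules at ωB97X-D/def2-SVP//B3LYP-D3(BJ)/def2-SVP in the gas phase. After that comes a barrier of 12.8 kcal/mol in electronic energy above the separated molecules at PBE0-D3(BJ)/def2-TZVP//B3LYP-D3(BJ)/def2-SVP in the gas phase. The list of barriers closes with a barrier of 17.4 kcal/mol in electronic energy above the separated molecules at ωB97M-V/def2-TZVP//B3LYP-D3(BJ)/def2-SVP in the gas phase.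

Reaction energies, kept apart from the barriers. The starting entry is a -50.6 kcal/mol reaction energy in electronic energy between the separate, relaxed molecules of the two sides at B3LYP-D3(BJ)/def2-SVP in the gas phase. The next level has a -58.6 kcal/mol reaction energy in electronic energy between the separate, relaxed molecules of the two sides at ωB97X-D/def2-SVP//B3LYP-D3(BJ)/def2-SVP in the gas phase. Computed on the same structures is a -54.1 kcal/mol reaction energy in electronic energy between the separate, relaxed molecules of the two sides at PBE0-D3(BJ)/def2-TZVP//B3LYP-D3(BJ)/def2-SVP in the gas phase. The remaining entry is a -51.6 kcal/mol reaction energy in electronic energy between the separate, relaxed molecules of the two sides at ωB97M-V/def2-TZVP//B3LYP-D3(BJ)/def2-SVP in the gas phase.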